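Note to self on this step: `C(C[C@H]1CC[C@H](c2cc[c:6](NC(=S)Nc3cccc(c3)C(F)(F)F)[cH:8][cH:4]2)CC1)CC.[CH3:7]>>[C@H]1(CCCC)CC[C@@H](CC1)C1C=C[C:6]([C@H:8]([CH3:7])[CH:4]=1)NC(Nc1cc(C(F)(F)F)ccc1)=S`.

On seeing these structures the forecaster reasoned that the methyl radical would be small and fairly reactive. What happens here is an attack of a small carbon radical at a ring carbon of a six-membered aromatic ring.

Reading the drawing: C6 carries the thiourea nitrogen, C8 is its ring neighbour, and C4 lies next to C8 on the other side. The trifluoromethyl group stands on the second aryl ring. In the product C7 is bonded to C8, and C6 is drawn as the radical centre. C8-C6 and C4-C8 each drop to a single bond.

The forecaster reasoned that the cost of disrupting the ring should be offset by the strong new carbon-carbon bond. The forecaster pictured the unpaired spin shared over C6, C4 and the ring carbon opposite C8. The forecaster argued that the nitrogen lone pair should stabilise the radical centre at C6 despite its partial tie to the thiocarbonyl group. That should take a little off the barrier compared with the parent ring. The alkyl ring substituent was expected to add essentially nothing. Attack right beside the thiourea should carry a small penalty, and the forecaster judged that penalty minor because methyl was compact. The forecaster assumed an overall release of energy, and it inferred an early transition state with a long forming bond. The forecaster concluded that the barrier should lie slightly below that of the parent ring. The forming bond at the saddle point should be typical of early methyl additions to arenes.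

How high is the step? Convention for these notes: barriers count from the separated molecules, as gas-phase electronic energy. The origin of structures and energies is OrbMol v2 (a neural network potential).

Energetically the step carries a -18.3 kcal/mol reaction energy between the separate, relaxed molecules of the two sides. The climb comes out as a barrier of 6.7 kcal/mol. The blind forecast of 7.0 kcal/mol for the barrier ended up 0.3 kcal/mol too high. A single initial conformer lies behind the barrier.

Now the two ring bonds at C8. The optimised structures give C8-C6 measuring 1.39 Å in the path's first minimum and C4-C8 measuring 1.38 Å in the path's first minimum. Then come C8-C6 measuring 1.41 Å in the transition state and C4-C8 measuring 1.41 Å at the transition state. On the other side of the step there are C8-C6 measuring 1.50 Å at the product end and C4-C8 measuring 1.50 Å at the path's product end.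

For the new bond, the computed structures have C8-C7 of length 1.55 Å at the product end of the path and C8-C7 measuring 2.19 Å in the transition structure. The forecast of 2.29 Å for C8-C7 turned out 0.10 Å too long. The potential was built to copy ωB97M-V with def2-TZVPD. The energy of the separated reactants was raised by four tenths of a kcal/mol, a shift fitted to DFT on related steps.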